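`CS[C@@H]1C[C@@H:1]2[CH:4]=[CH:5][C@H:3]1[C:7](=O)[O:9]2`

Which bonds between C1, C3, C4, C5, C7 and O9 have to be made and broken in `CS[C@@H]1C[C@@H:1]2[CH:4]=[CH:5][C@H:3]1[C:7](=O)[O:9]2>>O=[C:7]=[O:9].CS[C@@H]1C[CH:1]=[CH:4][CH:5]=[CH:3]1`?

As drawn, from left to right, this step is a retro-Diels-Alder loss of carbon dioxide from the bicyclic adduct of a 2-pyrone and an alkene.

What is the starting molecule? `CS[C@@H]1C[C@@H:1]2[CH:4]=[CH:5][C@H:3]1[C:7](=O)[O:9]2` is a bicycle with C1 and C3 as its bridgehead carbons. Three bridges join them: the double bond between C4 and C5; a lactone bridge of O9 and C7, with C7 carrying the carbonyl oxygen; and a bridge of two carbons, a methylene and a ring carbon bearing a methylthio group.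

What sits at the reacting atoms? C1 carries a hydrogen, O9, C4 and the methylene carbon. C3 carries a hydrogen, C5, C7 and the carbon with the methylthio group. C4 and C5 each carry one hydrogen.

Which bonds are gone? C3-C7 breaks, and C1-O9 breaks.

Which bonds are new on the product side? C4-C1 rises to a double bond. C3-C5 rises to a double bond. O9-C7 rises to a double bond. C5-C4 drops to a single bond.

What are the two products? `O=[C:7]=[O:9]` is carbon dioxide, built from C7, O9 and the carbonyl oxygen. `CS[C@H]1[CH:3]=[CH:5][CH:4]=[CH:1]C1` is a cyclohexadiene, a six-membered ring with C1, C4, C5 and C3 as its diene chain.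

Both levels are run on one set of geometries, from B3LYP-D3(BJ)/def2-SVP; the energies are electronic, in the gas phase; a reaction energy is the difference between the separate, relaxed molecules of the two sides. This step's reaction energy reads -10.5 kcal/mol at B3LYP/def2-SVP and -6.0 kcal/mol at B3LYP-D3(BJ)/def2-SVP: a shift of +4.5 kcal/mol. Over 384 counted steps of this class, shifts run from +5.5 kcal/mol to +7.2 kcal/mol in eight cases of ten, with a median of +6.2 kcal/mol; this step is among those counted and lies under that span. For a further step in this class, add 6.2 kcal/mol to its reaction energy at B3LYP/def2-SVP to estimate the one at B3LYP-D3(BJ)/def2-SVP, with a margin of 1.0 kcal/mol, that span's farthest reach from its median; the margin is on the shift between the two levels alone, not on how accurate either level is. Applied to this step, the rule turns -10.5 kcal/mol into -4.3 kcal/mol (plus 6.2 kcal/mol); the calculation at B3LYP-D3(BJ)/def2-SVP has -6.0 kcal/mol; the difference, 1.7 kcal/mol, is outside the margin.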